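`C[C:3](=O)[NH:2][C:7](=O)[OH:9]`

Student: If a paper quotes a barrier for this fragmentation, how far does the number move when the level of theory is changed?

Tutor: Begin with the ring in which the bonds change. At the saddle point the reacting atoms N2, C3, O9 and C7 form a ring of four atoms. Now read the starting material, `C[C:3](=O)[NH:2][C:7](=O)[OH:9]`. The nitrogen N2 sits between two carbonyl carbons: C3, which carries the methyl group, and C7, which carries the hydroxyl oxygen O9. The products are `C[C:3](=O)[OH:9]` and `O=[C:7]=[NH:2]`. For these to arise, the hydroxyl group has to change carbons. C3-O9 forms, N2-C3 breaks and C7-O9 breaks, all in the same step. N2-C7 rises to a double bond, and N2 keeps its hydrogen throughout. The whole step is `C[C:3](=O)[NH:2][C:7](=O)[OH:9]>>C[C:3](=O)[OH:9].O=[C:7]=[NH:2]`.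

The saddle point and the minima on both sides of it were optimised at B3LYP-D3(BJ)/def2-SVP, and every other level is a single point on those geometries. Two things are open. How high is the climb through the four-membered ring? And by how much does each of the other levels move it?

A word on conventions comes before any energy: what follows is electronic energy at B3LYP-D3(BJ)/def2-SVP in the gas phase wherever nothing else is named, with each barrier counted from the minimum at the reactant end of the path.

Now the heights. The calculation finds that, with the saddle point and the minima on both sides kept as optimised at B3LYP-D3(BJ)/def2-SVP, the barrier in electronic energy above the minimum at the reactant end of the path in the gas phase comes to 59.0 kcal/mol at B3LYP-D3(BJ)/def2-SVP, 59.2 kcal/mol at B3LYP/def2-SVP, 60.9 kcal/mol at M06-2X/def2-TZVP and 58.6 kcal/mol at ωB97M-V/def2-TZVP.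

The reaction energies are a separate matter. At the geometry's own level the calculation gives a 10.6 kcal/mol reaction energy in electronic energy between the minima at the two ends of the path at B3LYP-D3(BJ)/def2-SVP in the gas phase. The same method with its dispersion term left out gives a 9.3 kcal/mol reaction energy in electronic energy between the minima at the two ends of the path at B3LYP/def2-SVP//B3LYP-D3(BJ)/def2-SVP in the gas phase. Next comes a 9.7 kcal/mol reaction energy in electronic energy between the minima at the two ends of the path at M06-2X/def2-TZVP//B3LYP-D3(BJ)/def2-SVP in the gas phase, and then a 9.4 kcal/mol reaction energy in electronic energy between the minima at the two ends of the path at ωB97M-V/def2-TZVP//B3LYP-D3(BJ)/def2-SVP in the gas phase.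

Now to your question, the shifts of the barrier, taken in the same order of levels. For the dispersion term, at B3LYP-D3(BJ)/def2-SVP, in electronic energy, the D3(BJ) dispersion term moves the barrier, counted from the minimum at the reactant end of the path, by 0.3 kcal/mol, which counts as about the same. Turning to the next level, set against B3LYP-D3(BJ)/def2-SVP, M06-2X/def2-TZVP//B3LYP-D3(BJ)/def2-SVP raises the barrier, counted from the minimum at the reactant end of the path, by 1.9 kcal/mol, both in electronic energy in the gas phase. And for the remaining one, set against B3LYP-D3(BJ)/def2-SVP, ωB97M-V/def2-TZVP//B3LYP-D3(BJ)/def2-SVP moves the barrier, counted from the minimum at the reactant end of the path, by 0.4 kcal/mol, which counts as about the same, both in electronic energy in the gas phase.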